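`CC(C)(C)OC(=O)[CH2:8][C:3](=O)[CH:7]=[N+:2]=[N-:6]`

Bonds to settle: C8-C7 forms, C8-C3 breaks, C7-N2 breaks, C3-C7 rises to a double bond, and N2-N6 rises to a triple bond. The step as drawn: `CC(C)(C)OC(=O)[CH2:8][C:3](=O)[CH:7]=[N+:2]=[N-:6]>>CC(C)(C)OC(=O)[CH2:8][CH:7]=[C:3]=O.[N:2]#[N:6]`.

Note to self, the reactant is `CC(C)(C)OC(=O)CC(=O)C=[N+]=[N-]`, labelled `CC(C)(C)OC(=O)[CH2:8][C:3](=O)[CH:7]=[N+:2]=[N-:6]`. Walk along the chain. A tert-butyl group sits on an oxygen, and that oxygen sits on the ester carbonyl carbon. The ester carbonyl carbon is attached to the methylene carbon C8, which carries two hydrogens. C8 is attached to the ketone carbon C3, which carries its own oxygen. C3 is attached to C7, which carries one hydrogen and the diazo group. In that group N2 is the inner nitrogen, with a formal plus charge, and N6 is the terminal nitrogen, with a formal minus charge.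

So the reacting atoms are C3, C7, C8, N2 and N6. The ester group sits directly on C8 and travels with it, along with the two hydrogens. C3 keeps its oxygen, and C7 keeps its hydrogen.

Two products come out. One is the ketene `CC(C)(C)OC(=O)CC=C=O`, labelled `CC(C)(C)OC(=O)[CH2:8][CH:7]=[C:3]=O`. Along its chain the order is now ester group, C8, C7, C3, where the reactant had ester group, C8, C3, C7. C3 is the central carbon of the ketene, between C7 and its oxygen, and it carries no hydrogen. C7 carries its hydrogen and the methylene carbon C8, and the tert-butyl ester stands intact at the end of the chain. The other product is `[N:2]#[N:6]`, a separate neutral molecule made of N2 and N6. The formal charges of the diazo group are gone on this side of the arrow.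

This reaction's class has a card, which rests on 56 reactions of our own computing; each is, as drawn, a Wolff rearrangement, and has a path that joins its two ends; all of them start from a diazoketone in which a primary carbon shifts (Wolff). At ωB97M-V/def2-TZVP//B3LYP-D3(BJ)/def2-SVP in the gas phase, all energies are electronic; a barrier counts from the minimum at the reactant end of the path. Eight of ten barriers of the card lie between 33.0 kcal/mol and 36.1 kcal/mol; the median is 34.0 kcal/mol. Tried on its own members, each left out in turn, the median of the others misses the calculated barrier by 1.0 kcal/mol on the mean; 88% of these estimates lie within two kcal/mol. For this reaction the estimate, the median of the other members, is 34.0 kcal/mol. Its calculated barrier is 34.3 kcal/mol. That lies inside the span of the card's middle eight tenths. The estimate is 0.3 kcal/mol too low; this miss is smaller than the card's mean error, 1.0 kcal/mol. At the saddle point, for C8-C7 eight of ten of the card's reactions have 2.20 Å to 2.24 Å, the card estimates 2.22 Å, and the calculation gives 2.21 Å; for C8-C3 eight of ten of the card's reactions have 1.59 Å to 1.64 Å, the card estimates 1.60 Å, and the calculation gives 1.61 Å; for C7-N2 eight of ten of the card's reactions have 2.11 Å to 2.23 Å, the card estimates 2.19 Å, and the calculation gives 2.19 Å. The saddle point is central, judged by how far the bond changes have come.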